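Which bonds have to be made and broken in `[cH:2]1[cH:7][n:8][n:1][cH:4][n:3]1.CC(C)[C:6](C)=[CH2:11]>>CC(C)[C@:6]1(C)[C@H:7]2[CH:2]=[N:3][C@H:4]([N:1]=[N:8]2)[CH2:11]1`?

As drawn, from left to right, this step is a Diels-Alder reaction of an azine with an alkene.

Two bonds form, C7-C6 and C4-C11. Each of the other seven bonds in play stays in place and changes its order.

What are the two molecules? The azine, `[cH:2]1[cH:7][n:8][n:1][cH:4][n:3]1`, is a six-membered ring of three carbons and three nitrogens, running C2, C7, N8, N1, C4, N3 and back to C2. N8 and N1 are neighbours, N3 stands between C2 and C4, and each of the three ring carbons carries one hydrogen. The alkene, `[CH2:11]=[C:6](C)C(C)C`, has its double bond between C6 and C11. C11 is a methylene end with two hydrogens, and C6 bears a methyl group and an isopropyl group.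

Which ring atoms react? C7 and C4 are separated by two atoms on either path around the ring: C2 and N3 on one, N8 and N1 on the other. C7 joins C6 of the alkene, and C4 joins C11. The carbon with the two alkyl groups thus ends up on the ring carbon between C2 and N8, and the methylene end on the ring carbon between N1 and N3.

What becomes of the bonds already there? C6-C11 drops to a single bond. In the ring, C7-N8, N1-C4, C2-C7 and C4-N3 drop to single bonds, while N8-N1 and C2-N3 rise to double bonds.

What is new in the product? `CC(C)[C@@:6]1(C)[CH2:11][C@@H:4]2[N:3]=[CH:2][C@H:7]1[N:8]=[N:1]2` is bicyclic: a two-carbon bridge, C6 and C11, spans C7 and C4 across the old ring. C6 now bears its methyl and isopropyl groups beside C7 and C11, and C7 and C4 each keep one hydrogen.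

Geometries from B3LYP-D3(BJ)/def2-SVP; on them electronic energies in the gas phase, barriers from the separated molecules. Between M06-2X/def2-TZVP and ωB97M-V/def2-TZVP this step's barrier moves by +0.3 kcal/mol: from 21.8 kcal/mol to 22.1 kcal/mol. That move has a median of +0.3 kcal/mol in its class (221 steps computed alike) and runs from -0.1 kcal/mol to +0.6 kcal/mol in eight of ten: this step lies inside that span. A small median move, +0.3 kcal/mol: on a next step of this class computed alike allow for 0.4 kcal/mol around the barrier at M06-2X/def2-TZVP with the median added: so near the sum came to the barrier at ωB97M-V/def2-TZVP in eight of ten or more of these steps. Tried on this step: 22.1 kcal/mol expected, 22.1 kcal/mol found at ωB97M-V/def2-TZVP: off by 0.0 kcal/mol, inside the allowance.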